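Start with the groups. In `COC(=O)[C:3](C#N)=[N+:9]=[N-:4]` the carbon C3 carries a methyl ester group and a cyano group, and it is tied to the two nitrogens N9 and N4, with N4 at the open end. The partner `Br[C:2]#[CH:8]` is an alkyne with bromine on C2 and a hydrogen on C8. The product `COC(=O)[C@@:3]1(C#N)[N:9]=[N:4][CH:8]=[C:2]1Br` has a ring of five atoms as drawn, in which C3 still holds its ester group and its cyano group and now sits next to the carbon with the bromine.

Reading one side against the other, two bonds form: C3-C2 forms and N4-C8 forms. C3-N9 drops to a single bond. C2-C8 is a triple bond in the alkyne and a double bond in the product. At the saddle point the reacting atoms make a ring of five atoms, with the ester carbonyl group s-cis to the C3-N9 bond. The saddle point and the minima on both sides were optimised at B3LYP-D3(BJ)/def2-SVP; every other level named below is a single point on those geometries.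

Two things are open. How high is the climb to this saddle point? And how does the answer depend on the level that is asked?

A word on bookkeeping: barriers are counted from the separated molecules; unless something else is named they are given in electronic energy, in the gas phase, at B3LYP-D3(BJ)/def2-SVP. At the geometry's own level the climb comes out as a 16.7 kcal/mol barrier in electronic energy above the separated molecules at B3LYP-D3(BJ)/def2-SVP in the gas phase. The next level in line returns a 25.0 kcal/mol barrier in electronic energy above the separated molecules at B3LYP/def2-SVP//B3LYP-D3(BJ)/def2-SVP in the gas phase. Then comes a 14.8 kcal/mol barrier in electronic energy above the separated molecules at B3LYP-D3(BJ)/6-31G(d)//B3LYP-D3(BJ)/def2-SVP in the gas phase. After that stands a 20.3 kcal/mol barrier in electronic energy above the separated molecules at M06-2X/6-31G(d)//B3LYP-D3(BJ)/def2-SVP in the gas phase. Of the two remaining levels, one yields a 22.2 kcal/mol barrier in electronic energy above the separated molecules at ωB97M-V/def2-TZVP//B3LYP-D3(BJ)/def2-SVP in the gas phase. The other yields a 25.2 kcal/mol barrier in electronic energy above the separated molecules at ωB97X-D/def2-TZVP//B3LYP-D3(BJ)/def2-SVP in the gas phase.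

What does the ring closure give back? For the geometry's own level the answer is a -42.5 kcal/mol reaction energy in electronic energy between the separate, relaxed molecules of the two sides at B3LYP-D3(BJ)/def2-SVP in the gas phase. In the same order as above come a -34.8 kcal/mol reaction energy in electronic energy between the separate, relaxed molecules of the two sides at B3LYP/def2-SVP//B3LYP-D3(BJ)/def2-SVP in the gas phase and a -47.5 kcal/mol reaction energy in electronic energy between the separate, relaxed molecules of the two sides at B3LYP-D3(BJ)/6-31G(d)//B3LYP-D3(BJ)/def2-SVP in the gas phase. The list goes on with a -47.0 kcal/mol reaction energy in electronic energy between the separate, relaxed molecules of the two sides at M06-2X/6-31G(d)//B3LYP-D3(BJ)/def2-SVP in the gas phase. It ends with a -44.4 kcal/mol reaction energy in electronic energy between the separate, relaxed molecules of the two sides at ωB97M-V/def2-TZVP//B3LYP-D3(BJ)/def2-SVP in the gas phase and a -41.4 kcal/mol reaction energy in electronic energy between the separate, relaxed molecules of the two sides at ωB97X-D/def2-TZVP//B3LYP-D3(BJ)/def2-SVP in the gas phase.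

Now the shifts against the geometry's own level, one at a time. Going from B3LYP-D3(BJ)/def2-SVP to B3LYP/def2-SVP//B3LYP-D3(BJ)/def2-SVP, in electronic energy in the gas phase, raises the barrier, counted from the separated molecules, by 8.4 kcal/mol. Going from B3LYP-D3(BJ)/def2-SVP to B3LYP-D3(BJ)/6-31G(d)//B3LYP-D3(BJ)/def2-SVP, in electronic energy in the gas phase, lowers the barrier, counted from the separated molecules, by 1.9 kcal/mol. Going from B3LYP-D3(BJ)/def2-SVP to M06-2X/6-31G(d)//B3LYP-D3(BJ)/def2-SVP, in electronic energy in the gas phase, raises the barrier, counted from the separated molecules, by 3.7 kcal/mol. Going from B3LYP-D3(BJ)/def2-SVP to ωB97M-V/def2-TZVP//B3LYP-D3(BJ)/def2-SVP, in electronic energy in the gas phase, raises the barrier, counted from the separated molecules, by 5.5 kcal/mol. Going from B3LYP-D3(BJ)/def2-SVP to ωB97X-D/def2-TZVP//B3LYP-D3(BJ)/def2-SVP, in electronic energy in the gas phase, raises the barrier, counted from the separated molecules, by 8.5 kcal/mol.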